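`C[CH:10](C)/[C:7](O)=[N:5]\[C-:4]=[NH2+]>>C[C:10](C)=[C:7](O)/[N:5]=[CH:4]/N` is the first reaction and `C[C:2]1([O:6]N)[O:1][CH:8]1N>>C[C:2](=[O:1])[CH:8](N)[O:6]N` is the second. Which of the two has the higher barrier, the hydrogen shift from carbon to carbon along the open chain or the aminooxy migration across the opening epoxide, and how does the gap between them in electronic energy compare with the gap in free energy?

Notes on the first reaction, starting from `C[CH:10](C)/[C:7](O)=[N:5]\[C-:4]=[NH2+]`. It is an open chain, with no ring anywhere. At one end sits an isopropyl group: C10 carries two methyl groups and the hydrogen H10. C10 is bonded to C7, and C7 carries a hydroxyl group and a double bond to N5. N5 goes on by a single bond to C4. C4 is drawn with a negative formal charge, has no hydrogen of its own, and is double-bonded to a terminal nitrogen that holds two hydrogens and the positive formal charge. The molecule is neutral overall, with the two charges on neighbouring atoms. Bonds to hydrogen, counted group by group: six in the two methyl groups, one on C10, one in the hydroxyl group, two on the terminal nitrogen; ten altogether.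

What changes: H10 leaves C10 and lands on C4. C10-H10 breaks; C4-H10 forms. The chain between the two carbons reshuffles its double bonds in the same step: C7-C10 rises to a double bond, C7-N5 drops to a single bond, and C4-N5 rises to a double bond, while the bond from C4 to the terminal nitrogen drops to a single bond. The reacting atoms C4, N5, C7, C10 and H10 form a ring of five atoms at the transition state. In the product `C[C:10](C)=[C:7](O)/[N:5]=[CH:4]/N` both formal charges are gone. New at the end: a carbon-carbon double bond with the two methyl groups on one carbon and the hydroxyl group on the other, and a C4 that now bears H10 next to a plain amino group. The count of bonds to hydrogen is the same on both sides of the arrow; one of them has changed its carbon.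

Now the second reaction. `C[C:2]1([O:6]N)[O:1][CH:8]1N` is an epoxide: C2, O1 and C8 make a ring of three atoms. C2 carries a methyl group and, through O6, an aminooxy group. C8 carries one hydrogen and an amino group. No formal charges are drawn. Bonds to hydrogen: three in the methyl group, two on the aminooxy nitrogen, one on C8, two on the amino nitrogen; eight altogether.

What changes: C8-O1 breaks, and with it the ring opens. C2-O6 breaks and C8-O6 forms, which moves the aminooxy group from C2 to the neighbouring C8. C2-O1 rises to a double bond. The reacting atoms C2, O1, C8 and O6 form a ring of four atoms at the transition state. The product `C[C:2](=[O:1])[CH:8](N)[O:6]N` is an open-chain methyl ketone, and C8 now holds the hydrogen, the amino group and the aminooxy group. New at the end is the carbonyl group; gone is the three-membered ring. Every bond to hydrogen stays on the atom where it started.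

Side by side, off the drawings. Alike: each is a rearrangement inside a single molecule, something travels from one carbon to another, and a new double bond appears where the traveller left. Unlike: a charged open chain against an uncharged ring compound; a hydrogen travelling against an oxygen-bound group; carbons two atoms apart against direct neighbours; one bond breaking against two; a chain that stays a chain against a ring that opens. Sorting the pair by what moves, in the first reaction a hydrogen is among the atoms whose bonds form or break, in the second reaction none is; both start from one molecule and end as one.

The level is ωB97M-V/def2-TZVP on geometries from B3LYP-D3(BJ)/def2-SVP in the gas phase throughout; each barrier is counted from the minimum at the reactant end of the path. Temperature 298.15 K; zero-point and thermal terms from a frequency calculation at B3LYP-D3(BJ)/def2-SVP. The first reaction's barrier in kcal/mol: electronic energy 22.2; with zero-point energy 19.3; enthalpy 18.8; free energy (harmonic, 1 atm) 20.4; free energy (low modes after Grimme, 1 M) 19.9. The barrier of the second reaction, kind by kind, in kcal/mol: 26.0 (electronic energy), 24.7 (with zero-point energy), 24.4 (enthalpy), 25.2 (free energy, harmonic, 1 atm), 25.1 (free energy, low modes after Grimme, 1 M). A move of the standard state from 1 atm to 1 M changes neither free-energy barrier: one species goes in and one saddle point comes out in each reaction. The low modes' treatment after Grimme moves the first reaction's barrier by -0.5 and the second's by -0.1 kcal/mol in the last step, apart from the standard state.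

Hydrogen shift set beside aminooxy migration: in electronic energy the second reaction's barrier is the higher by 3.8 kcal/mol, in free energy (low modes after Grimme, 1 M) by 5.2 kcal/mol: the gap has grown by 1.4 kcal/mol. For the shift of the isopropyl hydrogen onto the charged carbon, -2.9 kcal/mol is the first reaction's zero-point step; the 830 reactions from one molecule, where a hydrogen goes from carbon to carbon, have a median of -3.7, with the first tenth at -5.2 and the last at -2.7 kcal/mol: it lies between the two tenths. With the epoxide and its oxygen swap between neighbouring carbons, the second reaction's zero-point step, -1.3 kcal/mol, lies between the first and the last tenth of the 2,894 reactions from one molecule with no hydrogen among the atoms whose bonds form or break, whose changing bonds close a ring of four: median -1.9, first and last tenth -3.3 and -0.8 kcal/mol. Chain and ring compound next to each other: zero-point energy shifts the first reaction's barrier by -2.9 and the second reaction's by -1.3 kcal/mol; 1.6 kcal/mol lies between the two steps, and the lower one is the first reaction's. The bonds to hydrogen counted off the drawings come in here: above 2,500 cm-1 the first reaction has ten modes in the reactant and nine at the saddle point, the second eight and eight; in both the first count equals the number of bonds to hydrogen atoms. C10-H10 is the bond to hydrogen that breaks in the chain molecule, and of the two zero-point steps the modes above 2,500 cm-1 give -4.4 in the first reaction and -0.4 kcal/mol in the second, 4.0 kcal/mol apart, the lower in the first reaction; all other modes together give +1.5 in the first and -0.9 kcal/mol in the second. Hydrogen on the move in one, heavy atoms alone in the other: the zero-point step is the lower where a hydrogen is among the atoms whose bonds form or break, as in 79 of 100 pairs of this kind. The modes above 2,500 cm-1 are the stretches of the bonds to hydrogen; in the first reaction the one such bond that breaks has no stretch of that kind at the saddle point: it has become the motion over the barrier, which carries no zero-point energy: so the first reaction's barrier with zero-point energy falls.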